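How do I read this step from its drawing, and what can I carry from its barrier to a further step of its kind?

Start with the groups on the reacting atoms, and read them off the drawing: `CC[S@:9]([CH2:4][CH3:2])=[N:7]C(=O)c1c(F)c(F)c(F)c(F)c1F>>[CH2:2]=[CH2:4].CC[S:9][NH:7]C(=O)c1c(F)c(F)c(F)c(F)c1F`. As drawn, from left to right, this step is a syn elimination of a sulfilimine over five centres, the nitrogen taking the beta hydrogen, giving an alkene and a sulfenamide.

S9 carries two ethyl groups and is double-bonded to N7. One ethyl group bears the labels: C4 is its methylene carbon, bonded to S9, and C2 is its methyl carbon, which holds H2 among its three hydrogens. The other ethyl group has no labels. N7 carries an acyl group, whose carbonyl carbon is bonded to N7 and to a benzene ring with five fluorine atoms, one on each remaining ring carbon.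

Now the bonds. H2 passes from C2 to N7: H2-C2 breaks and H2-N7 forms. C4-S9 breaks, and C2-C4 rises to a double bond. C2 and C4 leave as ethene, with each carbon a methylene end. The sulfur-nitrogen bond is drawn double in the reactant and single in the sulfenamide. In that product, S9 holds the unlabelled ethyl group and N7, and N7 holds S9, the former H2 and the acyl group.

No structure was relaxed in a solvent model: each such model acts on the gas-phase geometries as they are; barriers are told in electronic energy, at B3LYP-D3(BJ)/def2-SVP; barriers are heights above the reactant at its lowest located minimum. The barrier of this step is 26.3 kcal/mol in the gas phase, 27.5 kcal/mol in a conductor-like polarizable continuum model of toluene; that makes a shift of +1.2 kcal/mol. With 75 steps of this class counted, the shifts centre on a median of +1.7 kcal/mol, with eight of ten inside +0.7 kcal/mol to +2.5 kcal/mol; this step is one of the counted; it lies within that span. As for a further step of this class, the estimate of the barrier in the conductor-like model of toluene is the value in the gas phase plus 1.7 kcal/mol; the margin on that is 1.0 kcal/mol, the farthest that the span runs from its median; the margin tells how well the one medium's barrier can stand in for the other's, nothing on the continuum model's accuracy; more than half of the median shift is margin here (1.0 kcal/mol of 1.7 kcal/mol): the direction carries to a further step, the size much less so. With this step's own numbers the rule reads 26.3 kcal/mol plus 1.7 kcal/mol, or 28.0 kcal/mol; computed in the conductor-like model of toluene, the barrier is 27.5 kcal/mol; the two lie 0.5 kcal/mol apart, inside the margin; had nothing been added, 1.2 kcal/mol would lie between the two. This step's gas-phase barrier is better taken from ωB97M-V/def2-TZVP, which on the same geometries gives 37.2 kcal/mol.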